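The reaction as drawn is `[C@@H](O)(C[CH:3]=[CH2:7])C[C@@H]1[C@@]2(C)CCCC(C)(C)[C@@H]2CC=C1C.C1C(CCCC1)[C:5]#[N+:6][O-:1]>>[C:5]1(C2CCCCC2)=[N:6][O:1][C@@H:3]([CH2:7]1)C[C@@H](O)C[C@@H]1[C@]2(C)[C@@H](CC=C1C)C(C)(CCC2)C`. Read left to right, the step is a cycloaddition of a nitrile oxide to a terminal alkene. In the substrate, a fused bicyclic carbon skeleton with one ring double bond carries a side chain with a secondary hydroxyl group. That chain ends in a double bond between C3 and C7: C7 is the terminal methylene carbon, and C3 is joined to a methylene group next to the hydroxyl-bearing carbon. In the cyclohexyl nitrile oxide, C5 bears the cyclohexyl ring and is triply bonded to N6, and N6 bears O1, with a formal positive charge on N6 and a formal negative charge on O1. In the product, C7-C5 and C3-O1 are new bonds. C5 and N6 are joined there by a double bond, and N6-O1 and C7-C3 are single bonds. The product carries a new five-membered ring with one nitrogen and one oxygen.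

The forecaster was given the drawings, the bonds that change, the method and the questions, but no number. The forecaster reasoned that C5 should attack C7, since that terminal carbon should be open and carry the larger orbital coefficient. O1 was thought to close onto C3. The forecaster expected an unequal transition state, with the C7-C5 distance shorter than the C3-O1 distance. The forecaster reasoned that the substituent on C3 should slightly hinder the approach of O1. The forecaster judged that neither the alkyl chain on the alkene nor the cyclohexyl group should change the intrinsic barrier much. The main cost was thought to be the bending of the dipole at C5 and at nitrogen. The forecaster thought that the large skeleton and the hydroxyl group should hold the partners together before reaction. The forecaster expected a contact from the hydroxyl group to O1 to be partly lost as O1 engaged C3. The forecaster concluded that this stabilization should raise a barrier counted from the associated partners.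

Counting starts at the complex of both partners, with gas-phase electronic energy. The source of both geometries and energies is OrbMol v2, which is a neural network potential. The potential imitates ωB97M-V/def2-TZVPD. Geometries and energies both carry a correction from a small network taught on similar steps at the potential's target DFT level. The step has a barrier that comes to 19.8 kcal/mol. The blind guess of 16.0 kcal/mol for the barrier lay 3.8 kcal/mol too low. For the step as a whole, the computation returns an energy change of -42.0 kcal/mol, between the minima at either end. A single conformer and arrangement of the partners was followed, and a lower one may exist.

The charges and the Wiberg bond orders are from GFN2-xTB. For the bonds present in the reactants, the computed structure has a C7-C3 bond order of 1.70 at the transition state, a C5-N6 bond order of 2.11 and an N6-O1 bond order of 1.35. The new bonds show a C7-C5 bond order of 0.25 and a C3-O1 bond order of 0.17. The substrate has given up electron density at the transition state, and the cyclohexyl nitrile oxide has taken up electron density at the transition state.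

The distances come next. The product has a C7-C5 distance of 1.50 Å at the product end of the path and C3-O1 measuring 1.45 Å at the path's product end. The optimised saddle point has C7-C5 measuring 2.18 Å. The forecast of 2.22 Å for C7-C5 lay 0.04 Å too long. The new bond to oxygen appears with C3-O1 at 2.33 Å in the transition structure. The forecast of 2.40 Å for C3-O1 proved 0.07 Å too long.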